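`CC[C:7]#[N+:2][N-:4]C.C1COC([C:9]#[N:8])O1`

What happens to the barrier of this ring closure when the group on C9 goes from 1,3-dioxolan-2-yl to trifluoromethyl?

The first member as drawn: `CC[C:7]#[N+:2][N-:4]C.C1COC([C:9]#[N:8])O1>>CC[c:7]1[n:2][n:4](C)[c:9](C2OCCO2)[n:8]1`. The partner `CC[C:7]#[N+:2][N-:4]C` is common to both reactions. C7 carries the ethyl group and is triple-bonded to N2 as drawn, N2 joins N4, and N4 carries the methyl group. The other partner is a molecule with a cyano group, C9 triple-bonded to N8, and here the two reactions part ways: `[N:8]#[C:9]C1OCCO1` in one, `[N:8]#[C:9]C(F)(F)F` in the other. Two bonds form, C7-N8 and N4-C9. The product has a five-membered ring. In it, N4 is bonded to both N2 and C9, and N8 links C9 to C7.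

Where is the change? The varied group sits directly on C9, an atom that gains a bond in this step. Its neighbour N8 takes the other new bond, to C7. Two things are open: what does the group do to the barrier, and what differs between the two transition states?

Unless something else is named, an energy here is an electronic energy at ωB97M-V/def2-TZVP on geometries from B3LYP-D3(BJ)/def2-SVP in the gas phase, and a barrier is counted from the separated molecules. For this pair, going from the 1,3-dioxolan-2-yl member to the trifluoromethyl member lowers the barrier in electronic energy above the separated molecules at ωB97M-V/def2-TZVP//B3LYP-D3(BJ)/def2-SVP in the gas phase by 4.2 kcal/mol, from 2.6 kcal/mol to -1.6 kcal/mol.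

Now the transition states. Charges are IAO charges and bond orders are Wiberg bond orders in the IAO basis, at B3LYP-D3(BJ)/def2-SVP. The bond to ask about is N4-C9, the one on the changed carbon, set against C7-N8. At the transition state of the 1,3-dioxolan-2-yl member, N4-C9 and C7-N8 are about equally far along. How evenly do the bonds change in each member? Here the synchronicity at the transition state of the 1,3-dioxolan-2-yl member, 0.90, is larger than that at the transition state of the trifluoromethyl member, 0.79. For the position along the path, the transition state is early in both members, and the two members are about the same in the mean share of their change in bond order that the two forming bonds have made, the charge on C7 and the charge on N4, all at the transition state.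

What sits on the atoms of the cyano group? The carbon bearing the varied group holds 0.09 e on C9 at the transition state of the 1,3-dioxolan-2-yl member, beside 0.07 e on C9 at the transition state of the trifluoromethyl member. Then N8, at the other end of the drawn triple bond: the charge on N8 at the transition state of the 1,3-dioxolan-2-yl member, -0.30 e, is more negative than that at the transition state of the trifluoromethyl member, -0.27 e.

Where does each step end? In the calculation, the reaction energy in electronic energy between the separate, relaxed molecules of the two sides at ωB97M-V/def2-TZVP//B3LYP-D3(BJ)/def2-SVP in the gas phase for the trifluoromethyl member, -96.8 kcal/mol, is lower than that for the 1,3-dioxolan-2-yl member, -91.6 kcal/mol.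

Back to the two barriers, to set beside the opening figures: the barrier in electronic energy above the separated molecules at B3LYP-D3(BJ)/def2-SVP in the gas phase for the trifluoromethyl member, -4.9 kcal/mol, is lower than that for the 1,3-dioxolan-2-yl member, -0.9 kcal/mol.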